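The dimethylcarbamoyl member is drawn as `C=C/[CH:1]=[CH:9]\[CH:2]=[CH:4]/[CH2:8]C(=O)N(C)C>>C=C[CH2:1]/[CH:9]=[CH:2]\[CH:4]=[CH:8]\C(=O)N(C)C`, and the cyclobutyl member as `C=C/[CH:1]=[CH:9]\[CH:2]=[CH:4]/[CH2:8]C1CCC1>>C=C[CH2:1]/[CH:9]=[CH:2]\[CH:4]=[CH:8]\C1CCC1`. As drawn, from left to right, either reaction is a [1,5]-sigmatropic hydrogen shift.

Both reactions share one triene chain of seven carbons, and the reacting stretch in each is the same five atoms: C8, C4, C2, C9 and C1. In each reactant, C8 is a saturated carbon bearing H8 and a second hydrogen, double bonds stand at C4-C2 and C9-C1, and C1 also carries a vinyl group. H8 passes from C8 to C1: H8-C8 breaks and H8-C1 forms. In the same step, C4-C2 and C9-C1 each drop to a single bond, while C8-C4 and C2-C9 each rise to a double bond. The two members differ in one group, and it stands directly on C8, the carbon at which H8-C8 breaks. In the dimethylcarbamoyl member, that group is joined to C8 through its carbonyl carbon, which also bears a nitrogen with two methyl groups. In the cyclobutyl member, it is a saturated ring joined to C8 through one ring carbon. This ring has four carbons. Each product is again a triene: C1 is now a saturated carbon carrying the former H8, a second hydrogen and the vinyl group, and C8 is an alkene carbon that still bears the member's group.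

The zero of both barriers is the reactant at its lowest located minimum; a gap is called only where it is larger than 1.0 kcal/mol; the geometries come from B3LYP-D3(BJ)/def2-SVP for both kinds of energy, the harmonic frequencies from the same level; the level B3LYP-D3(BJ)/def2-SVP and the gas phase apply to every barrier here; a free energy here means 298.15 K and an ideal gas at 1 atm for every molecule. In electronic energy the calculation gives 36.5 kcal/mol for the dimethylcarbamoyl member and 39.7 kcal/mol for the cyclobutyl member; the gap is 3.2 kcal/mol, and the lower barrier is the dimethylcarbamoyl member's. In free energy one finds a barrier of 34.0 kcal/mol for the dimethylcarbamoyl member and of 37.6 kcal/mol for the cyclobutyl member; the gap is 3.6 kcal/mol, and the lower barrier is the dimethylcarbamoyl member's. The change from electronic energy to free energy moves the dimethylcarbamoyl member's barrier by -2.5 kcal/mol and the cyclobutyl member's by -2.1 kcal/mol; taken as the cyclobutyl member's barrier less the dimethylcarbamoyl member's, the gap is +3.2 kcal/mol in electronic energy and +3.6 kcal/mol in free energy, a move of 0.4 kcal/mol. Among 243 counted pairs that 139 reactions of the class form, barriers move by 1.7 kcal/mol in the median, gaps by 0.3 kcal/mol, each taken without its sign; in eight of ten pairs the gap moves by 0.7 kcal/mol at most; the order that is called in electronic energy, in 113 pairs, stands in free energy in 102, is turned round in none and is too close to call in 11; the class's count takes in this pair too. If a further pair of this class is in question, the gap in electronic energy stands for the gap in free energy, give or take 0.7 kcal/mol in eight cases of ten; the barriers themselves move at least twice as far: 1.7 kcal/mol in the median against 0.3 kcal/mol; these numbers are on the change of the kind of energy alone, not on how true the harmonic treatment is. The gap of this pair moves by 0.4 kcal/mol, which lies within the 0.7 kcal/mol that covers eight cases of ten; the pair's order holds: the dimethylcarbamoyl member has the lower barrier in electronic energy and in free energy.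

How often such an estimate holds was counted on some computed cases of the class; for further cases it may hold less often.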